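Start with the frontier orbitals of the two molecules that meet here: partner A is `CC(=O)O[c:9]1nc[cH:5][n:2][n:3]1`, which bears N2, N3, C5 and C9, and partner B is `[CH:7]#[C:8]Cc1ccoc1`, which bears C7 and C8. Partner A has the HOMO of partner A at -6.8 eV at B3LYP-D3(BJ)/def2-SVP and the LUMO of partner A at -2.4 eV at B3LYP-D3(BJ)/def2-SVP. Partner B has the HOMO of partner B at -6.4 eV at B3LYP-D3(BJ)/def2-SVP and the LUMO of partner B at 0.1 eV at B3LYP-D3(BJ)/def2-SVP. Which pairing of filled and empty orbital lies closer? Across the two partners, the gap from the HOMO of partner A to the LUMO of partner B at B3LYP-D3(BJ)/def2-SVP, 6.9 eV, is larger than the gap from the HOMO of partner B to the LUMO of partner A at B3LYP-D3(BJ)/def2-SVP, 4.0 eV.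

The step as drawn is `CC(=O)O[c:9]1nc[cH:5][n:2][n:3]1.c1cc(C[C:8]#[CH:7])co1>>CC(=O)O[c:9]1nc[cH:5][c:8](Cc2ccoc2)[cH:7]1.[N:2]#[N:3]`. As drawn, from left to right, this step is a Diels-Alder reaction of a triazine or pyridazine with an alkyne in which dinitrogen leaves in the same kinetic step. From the saddle point the path followed at this level leads down to the aromatic ring and dinitrogen; at the bicyclic adduct's geometry, far below the saddle point, it crosses a nearly flat shelf, falling only a little, without stopping at a minimum: on this path cycloaddition and loss of dinitrogen are one step.

What must change in the structures? Two bonds form, C9-C7 and C5-C8. Two bonds break, C9-N3 and N2-C5, and the pair N2 and N3 leaves as dinitrogen. Partner A is a six-membered ring. On it, C9 carries the oxygen of the ester group and C5 carries a hydrogen. On partner B, C7 is the alkyne end with its hydrogen, and C8 carries the methylene group that links to the furan ring. Do the substituted and unsubstituted ends bond at one pace? And how much of the ring's breaking has happened by the saddle point?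

Take the geometry of the saddle point next. The optimised structure has C9-C7 at 2.14 Å and C5-C8 at 2.18 Å and C9-N3 at 1.38 Å and N2-C5 at 1.38 Å at the transition state. For comparison, the ring bonds that break start with C9-N3 at 1.33 Å at the reactant end of the path and N2-C5 at 1.33 Å. The new bonds finish with C9-C7 at 1.40 Å at the product end of the path and C5-C8 at 1.40 Å.

How far has each bond come? Here the bond orders are of Wiberg's kind, in the IAO basis and the charges are IAO charges, at B3LYP-D3(BJ)/def2-SVP. For the new bonds, C9-C7 has made 25% of its change in bond order at the transition state, and C5-C8 has made 24% of its change in bond order. For the ring bonds, C9-N3 has made 17% of its change in bond order, and N2-C5 has made 16% of its change in bond order. Over all of them, the four forming and breaking bonds have made 20% of their change in bond order on average, and this is an early transition state.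

Do the bonds move in pairs? In the calculation, along the path C9-C7 and C5-C8 change together, and along the path N2-C5 and C9-N3 change together. Between the pairs, along the path C9-C7 changes before C9-N3. As for the shape of the whole route, the path runs in two stages through a single transition state, with no minimum between them.

What motion crosses the saddle point? The structure has a single imaginary frequency of 515i cm-1. Within that motion, of the stretching of the four forming and breaking bonds in the imaginary mode, C9-C7 makes up 50%, and of the stretching of the four forming and breaking bonds in the imaginary mode, C5-C8 makes up 47%.

Which partner gives electrons on the way up? At the saddle point, partner B has given up 0.08 e of charge at the transition state, and partner A has taken up 0.08 e of charge at the transition state.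

How high is the climb? Energies now enter, and unless something else is named, an energy here is an electronic energy at ωB97M-V/def2-TZVP on geometries from B3LYP-D3(BJ)/def2-SVP in the gas phase and a barrier is counted from the complex of the two partners. The calculation puts the climb at a barrier of 29.3 kcal/mol in electronic energy above the complex of the two partners at ωB97M-V/def2-TZVP//B3LYP-D3(BJ)/def2-SVP in the gas phase.

What does bending each partner into shape cost, and what comes back from their contact? As computed, the 23.5 kcal/mol of electronic energy to distort partner A, the 12.8 kcal/mol of electronic energy to distort partner B and the electronic interaction energy of -19.2 kcal/mol between them add up to the barrier of 17.1 kcal/mol in electronic energy above the separated molecules at B3LYP-D3(BJ)/def2-SVP in the gas phase.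

Where does the step end? For the whole step, the computed result is a reaction energy that comes to -96.7 kcal/mol in electronic energy between the minima at the two ends of the path at ωB97M-V/def2-TZVP//B3LYP-D3(BJ)/def2-SVP in the gas phase.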